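`C[N+:1]([C-:4](c1cccc([N+](=O)[O-])c1)[CH:5]=[CH2:2])=[CH2:8]`

A methyl group, a doubly bonded methylene end and the formally negative carbon C4 all sit on the formally positive nitrogen N1 of the left-hand structure in `C[N+:1]([C-:4](c1cccc([N+](=O)[O-])c1)[CH:5]=[CH2:2])=[CH2:8]>>C[N:1]1[C:4](c2cccc([N+](=O)[O-])c2)=[CH:5][CH2:2][CH2:8]1`. As drawn, from left to right, this step is a 1,5-electrocyclisation of a C-vinyl azomethine ylide. C4 bears two other groups: a phenyl ring with a nitro group in the meta position, and a vinyl group. In that vinyl group C5 is the inner carbon, with one hydrogen, and C2 is the terminal methylene carbon. C8, the methylene carbon on N1, carries two hydrogens and has no other substituent. The atoms C8, N1, C4, C5 and C2 make an open chain of five atoms, with a methylene carbon at each end and the aryl-bearing C4 in the middle. The chain holds two double bonds as drawn, N1-C8 and C5-C2. The nitro group stands outside this chain and takes part in none of the changes. Closing the chain needs a bond between its two ends: C8-C2 forms. N1-C8 drops to a single bond, and C5-C2 drops to a single bond; C4-C5 rises to a double bond. The product `C[N:1]1[CH2:8][CH2:2][CH:5]=[C:4]1c1cccc([N+](=O)[O-])c1` holds a new five-membered ring of N1, C4, C5, C2 and C8. In it N1 is a neutral nitrogen bearing the methyl group, C4 bears the nitrophenyl group and has its double bond to C5, and C2 and C8 are neighbouring ring methylene carbons. Barriers from the reactant at its lowest located minimum, in electronic energy, in the gas phase, on geometries optimised at B3LYP-D3(BJ)/def2-SVP. This step's barrier is 11.5 kcal/mol at B3LYP-D3(BJ)/def2-SVP and 9.9 kcal/mol at ωB97M-V/def2-TZVP: it moves by -1.6 kcal/mol. That move has a median of -1.6 kcal/mol in its class (49 steps computed alike) and runs from -1.9 kcal/mol to -0.7 kcal/mol in eight of ten: this step lies inside that span. The barrier at B3LYP-D3(BJ)/def2-SVP with the class's median added came within 0.9 kcal/mol of the barrier at ωB97M-V/def2-TZVP in eight of ten or more of these steps: allow for as much on a next step of the class. For this step too the sum came within the allowance: 9.9 kcal/mol, 0.0 kcal/mol from its barrier at ωB97M-V/def2-TZVP; with nothing added the two barriers lie 1.6 kcal/mol apart; this step is one of the 49 steps counted.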